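How do `[N-]=[N+]=Cc1ccc(Cl)cc1` and `CC#Cc1ccco1` join up, and which way round can the new ring close?

Let us begin with the bonds that have to be made, and put the labels on: `Clc1ccc([CH:8]=[N+:7]=[N-:9])cc1` and `C[C:6]#[C:5]c1ccco1`. In the molecule with the chlorine, the chain runs C8, N7, N9, and C8 carries the chlorophenyl ring. In the other molecule, C5 and C6 share the triple bond; C5 carries the furan ring and C6 the methyl group. The two ends of the chain, C8 and N9, each need a partner on that triple bond.

Two bonds have to form, and two pairings are open. On path 1, C8-C6 forms and N9-C5 forms: `Clc1ccc([CH:8]=[N+:7]=[N-:9])cc1.C[C:6]#[C:5]c1ccco1>>C[C:6]1=[C:5](c2ccco2)[N:9]=[N:7][C@@H:8]1c1ccc(Cl)cc1`. On path 2, C8-C5 forms and N9-C6 forms: `Clc1ccc([CH:8]=[N+:7]=[N-:9])cc1.C[C:6]#[C:5]c1ccco1>>C[C:6]1=[C:5](c2ccco2)[C@@H:8](c2ccc(Cl)cc2)[N:7]=[N:9]1`. Either way a ring of five atoms closes, C8-N7 drops to a single bond and C5-C6 drops to a double bond, while no bond breaks outright.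

The paths differ in where the groups land. Path 1 gives `C[C:6]1=[C:5](c2ccco2)[N:9]=[N:7][C@@H:8]1c1ccc(Cl)cc1`, with the furan-bearing C5 bonded to N9 and the methyl-bearing C6 bonded to C8. Path 2 gives `C[C:6]1=[C:5](c2ccco2)[C@@H:8](c2ccc(Cl)cc2)[N:7]=[N:9]1`, with the furan-bearing C5 bonded to C8 and the methyl-bearing C6 bonded to N9.

That leaves three questions. How far has each new bond come at each transition state? How high is each barrier? And what of the two products, once their energies are counted?

Follow path 1 to its saddle point, where the reacting atoms form a ring of five atoms. The optimised structure has 2.24 Å for C8-C6 and 2.31 Å for N9-C5 at the transition state of path 1. For the next question, one convention: bond orders are Wiberg bond orders in the IAO basis, at B3LYP-D3(BJ)/def2-SVP. How far has each new bond come on its way? C8-C6 has covered 30% of the way to its product bond order at the transition state of path 1, and N9-C5 has covered 23% of the way to its product bond order.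

Now do the same on path 2, where the reacting atoms again form a ring of five atoms. The optimised geometry there has 2.27 Å for C8-C5 and 2.24 Å for N9-C6 at the transition state of path 2. The same question applies to these two bonds. C8-C5 has covered 28% of the way to its product bond order, and N9-C6 has covered 25% of the way to its product bond order. Where do the two saddle points stand along their paths? The transition state is early in both paths.

Now the heights. What follows is electronic energy at ωB97M-V/def2-TZVP on geometries from B3LYP-D3(BJ)/def2-SVP in the gas phase, with each barrier counted from the separated molecules, wherever nothing else is named. Both paths start from the same two molecules, and their barriers can be set side by side. How high does each one stand? Going from path 1 to path 2 lowers the barrier in electronic energy above the separated molecules at ωB97M-V/def2-TZVP//B3LYP-D3(BJ)/def2-SVP in the gas phase by 2.4 kcal/mol, from 17.4 kcal/mol to 15.0 kcal/mol. Path 2 is favoured over path 1, of the paths computed.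

And the two products? The reaction energy in electronic energy between the separate, relaxed molecules of the two sides at ωB97M-V/def2-TZVP//B3LYP-D3(BJ)/def2-SVP in the gas phase on path 2, -55.7 kcal/mol, is lower than that on path 1, -54.5 kcal/mol.

One last question: how much does the gap between the barriers hang on the method? Set beside it, the barrier in electronic energy above the separated molecules at B3LYP-D3(BJ)/def2-SVP in the gas phase on path 2, 11.6 kcal/mol, is lower than that on path 1, 14.2 kcal/mol.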